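`N/[CH:7]=[C:4](\O)[CH:2]=[O:1]`

The bonds to be made and broken lie among C7, C4, C2 and O1 in this reaction: `N/[CH:7]=[C:4](\O)[CH:2]=[O:1]>>N[CH:7]1[O:1][CH:2]=[C:4]1O`.

The steps of one class all share one pattern of changing bonds between the same elements; in this step a carbon-oxygen bond forms, a carbon-carbon single bond becomes a double bond, a carbon-carbon double bond becomes a single bond and a carbon-oxygen double bond becomes a single bond; the members are steps that start from one molecule, taken from a public data set and computed anew. In the steps of one class the same bonds change and the same ones share an atom; the members have at most 8 non-hydrogen atoms.

The reactant is one open chain of four atoms, C7, C4, C2 and O1, with two double bonds, C4-C7 and C2-O1, joined through the single bond C4-C2. C7 carries an amino group and one hydrogen, and C4 carries a hydroxyl group. C2, with its one hydrogen and O1, forms an aldehyde group. The two ends of the chain are C7 and O1, and the new bond C7-O1 forms between them. C4-C7 drops to a single bond, C4-C2 rises to a double bond, and C2-O1 drops to a single bond. At the saddle point these reacting atoms form a ring of four atoms. The product is a four-membered ring of O1, C2, C4 and C7. In it C7 is a saturated carbon bearing the amino group and a hydrogen alongside O1 and C4; C4 bears the hydroxyl group on the ring double bond, and C2 bears its hydrogen on that double bond, next to O1.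

B3LYP-D3(BJ)/def2-SVP, gas phase, for energies, geometries and harmonic frequencies alike; in this class one molecule passes through the saddle point, and both barriers count from the minimum at the reactant end of the path. At absolute zero the vibrations still hold energy, the zero-point energy; its change up to the saddle point corrects the electronic barrier. This step's barrier goes from 43.5 kcal/mol in electronic energy to 43.6 kcal/mol with zero-point energy: by +0.1 kcal/mol. In the 108 steps counted for this class the median correction is -0.9 kcal/mol, four in five from -1.6 kcal/mol to -0.3 kcal/mol; this step's correction lies over that range. The rule to carry over: electronic barrier less 0.9 kcal/mol gives the barrier with zero-point energy, within 0.7 kcal/mol for at least four in five counted steps. Applied here the rule yields 42.6 kcal/mol, the calculation 43.6 kcal/mol; that leaves 1.0 kcal/mol, which is outside the margin.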